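`C=C/[CH:7]=[N+:6](/C)[CH2-:2].C[C:4]#[CH:5]>>C=C[C@@H:7]1[N:6](C)[CH2:2][CH:5]=[C:4]1C`

`C/[N+:6]([CH2-:2])=[CH:7]/C#N.C[C:4]#[CH:5]>>C[N:6]1[CH2:2][CH:5]=[C:4](C)[C@@H:7]1C#N`

The pair shown is made of two reactions of a single class: from left to right as drawn, a 1,3-dipolar cycloaddition of an azomethine ylide to an alkyne each time.

The one change between the two structures is the group on C7: the vinyl member carries a vinyl group there, the cyano member a cyano group. On the left-hand side of each reaction stand two molecules: the azomethine ylide, with its chain C2, N6, C7, a formal plus charge on N6 and a formal minus charge on C2, and the alkyne, with C4 triple-bonded to C5. On the right-hand side stands one uncharged molecule with a five-membered ring of N6, C2, C5, C4 and C7. In both members C7-C4 and C2-C5 are new bonds. C7-N6, double on the left, is single on the right, and C4-C5, triple on the left, is double on the right. The changed group sits directly on C7, an atom whose bonds change, on both sides of each reaction: at the end of the ylide chain on the left, on the ring carbon between N6 and C4 on the right.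

The structures of reactants and products were optimised once, in the gas phase, and both media use them; either member's reaction energy is a difference between the separate, relaxed molecules of the two sides: right-hand side less left-hand side; neither the kind of energy nor the level changes: each number is an electronic reaction energy at B3LYP-D3(BJ)/def2-SVP; lower means more negative or less positive, and a lower member is named only where the two differ by more than 1.0 kcal/mol.

The vinyl member has a reaction energy of -76.6 kcal/mol in the gas phase, the cyano member one of -72.5 kcal/mol: a difference of 4.1 kcal/mol, and the vinyl member lies lower.

The vinyl member's reaction energy in a conductor-like polarizable continuum model of toluene amounts to -73.9 kcal/mol, the cyano member's to -68.9 kcal/mol; the two differ by 5.0 kcal/mol, with the vinyl member the lower.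

Subtracting the vinyl member's reaction energy from the cyano member's gives the energy of a formal exchange: the cyano member's reaction forwards, the vinyl member's backwards.

Between the gas phase and the conductor-like model of toluene the shifts in reaction energy are +2.7 kcal/mol for the vinyl member, +3.6 kcal/mol for the cyano member; the difference was +4.1 kcal/mol and becomes +5.0 kcal/mol: a change of 0.9 kcal/mol.

For 545 pairs from 374 reactions of the class, one reaction energy shifts by 2.3 kcal/mol and a pair's difference by 0.4 kcal/mol (median sizes); in eight pairs out of ten the difference changes by 0.8 kcal/mol at most; of 468 pairs with a lower member in the gas phase, that member is still the lower in the conductor-like model of toluene in 462, the other one in none, and the call is too close in 6; this pair is part of that count.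

In the case of one more pair from this class, carry the difference in the gas phase over unchanged; eight times out of ten the difference in the conductor-like model of toluene lies within 0.8 kcal/mol of that; the lower member stays the lower in 462 of 468 pairs that can be ranked; for a single reaction energy the median shift is 2.3 kcal/mol, two times the difference's 0.4 kcal/mol or more; the 0.8 kcal/mol reflects how the differences scatter, not how accurate the continuum model is.

Carried over unchanged, this pair's difference would be off by 0.9 kcal/mol, outside the 0.8 kcal/mol allowed; in the gas phase as in the conductor-like model of toluene, the lower reaction energy belongs to the vinyl member.

How often such an estimate holds was counted on some computed cases of the class; for further cases it may hold less often.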